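Student: Which bonds change when the substrate meets the allyl bromide, and how high is the barrier?

Tutor: Let us begin with the drawing: `C1CCC[C@H]2[C@@]1(C)[C@@H](CCC2)Cc1c(=O)oc(c([c:8]1[O-:4])C)C.C([CH2:3][Br:9])=C>>C(c1[c:8](c(c(C)oc1=O)C)[O:4][CH2:3]C=C)[C@H]1[C@@]2([C@@H](CCC1)CCCC2)C.[Br-:9]`. On the left, O4 carries the negative charge and sits on C8, a ring carbon. One neighbour of C8 bears a methyl group, and the other bears the methylene that links the ring to the fused carbocyclic unit. That ring also holds an oxygen atom and a carbonyl group. In the allyl bromide, C3 is a methylene carbon with Br9 on one side and the vinyl group on the other. Compare the two sides: O4-C3 forms, C3-Br9 breaks, and bromide appears as an anion. What happens here is an SN2 attack on an alkyl halide by an aryloxide.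

That leaves three open questions. How long are these two bonds at the saddle point? How far has each changed there? Which partner gives up electrons?

Take the lengths. The breaking bond appears as C3-Br9 at 1.97 Å at the reactant end. Both bonds then appear as O4-C3 at 2.03 Å and C3-Br9 at 2.51 Å in the transition structure, and the new bond as O4-C3 at 1.45 Å in the path's last minimum.

Now the extent of change. Note that GFN2-xTB gave both the charges and the Wiberg bond orders. The forming bond comes with O4-C3 with a bond order of 0.32 in the transition state, the breaking one with C3-Br9 with a bond order of 0.43, and the link from the ring to the oxygen, C8-O4, with C8-O4 with a bond order of 1.33.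

And the electrons? The substrate has given up charge at the saddle point, and the allyl bromide has taken up charge at the transition state.

Last comes the height of the step. Energies and geometries come from OrbMol v2, which is a neural network potential. Here the zero is the partners' complex, with gas-phase free energy (Grimme's treatment of low modes, 1 atm and 298 K), save where noted. The step has a barrier of 17.9 kcal/mol. A single starting conformer stands behind the barrier. The potential imitates ωB97M-V in def2-TZVPD.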